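Which bonds have to be made and which broken in `CC[C:7]#[N+:4][CH2-:8].CCS[CH:6]=[CH2:1]>>CCS[C@H:6]1[C:7](CC)=[N:4][CH2:8][CH2:1]1`? The step drawn here, read from left to right, is a 1,3-dipolar cycloaddition of a nitrile ylide to an alkene.

C7-C6 and C8-C1 are the two new bonds on the product side. No bond breaks as drawn, and C6-C1 drops to a single bond.

What are the two molecules on the left? One is the nitrile ylide. In it, C7 carries an ethyl group and a triple bond to N4, N4 bears the formal positive charge, and C8 is a methylene end with the formal negative charge. The other is ethyl vinyl sulfide, with an alkene made up of C6, which carries the ethylsulfanyl group and one hydrogen, and C1, a methylene end.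

What stands on the right? There is one molecule, without formal charges: a five-membered ring of four carbon atoms and one nitrogen atom.

What sits at the reacting atoms in that product? C6 is a stereocentre, drawn as a single configuration. Between C7 and N4, the triple bond of the ylide is a double bond. C8 and C1 are now neighbouring methylene groups.

Only the level of the energy changes: the geometries are those of B3LYP-D3(BJ)/def2-SVP; the comparison is of electronic energies in the gas phase; a reaction energy is the difference between the separate, relaxed molecules of the two sides. This step's reaction energy is -62.6 kcal/mol at B3LYP/def2-SVP and -72.1 kcal/mol at B3LYP-D3(BJ)/def2-SVP; the shift is -9.5 kcal/mol. For this class (262 counted steps), the shift has a median of -7.4 kcal/mol, eight of ten from -9.0 kcal/mol to -6.1 kcal/mol; among those counted, this step lies under that span. On a further step of the class, take 7.4 kcal/mol off its reaction energy at B3LYP/def2-SVP to estimate the one at B3LYP-D3(BJ)/def2-SVP, allowing 1.6 kcal/mol, as far as that span reaches from the median; the margin tells how well the one level can stand in for the other in this class, not how accurate either is. Applied to this step, the rule turns -62.6 kcal/mol into -70.0 kcal/mol (less 7.4 kcal/mol); at B3LYP-D3(BJ)/def2-SVP the calculation gives -72.1 kcal/mol, a gap of 2.1 kcal/mol, outside the margin.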